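`CC/[CH:2]=[CH:8]/[CH:9]=[CH2:6].O=C[C:5](Cl)=[CH2:3]`

Six atoms make up the ring in which the bonds change: C2, C8, C9 and C6 of the diene `CC/[CH:2]=[CH:8]/[CH:9]=[CH2:6]`, and C3 and C5 of the dienophile `O=C[C:5](Cl)=[CH2:3]`. C2 carries the ethyl group, C5 carries the chlorine and the formyl group, and C3 and C6 are methylene ends.

The two partners can line up in two ways, and that is the fork. One pairing, the ortho one: `CC/[CH:2]=[CH:8]/[CH:9]=[CH2:6].O=C[C:5](Cl)=[CH2:3]>>CC[C@H:2]1[CH:8]=[CH:9][CH2:6][CH2:3][C@@:5]1(Cl)C=O`. In it C6-C3 and C2-C5 form. C8-C2 drops to a single bond, C6-C9 drops to a single bond, C3-C5 drops to a single bond, and C9-C8 rises to a double bond. The other pairing, the meta one: `CC/[CH:2]=[CH:8]/[CH:9]=[CH2:6].O=C[C:5](Cl)=[CH2:3]>>CC[C@H:2]1[CH:8]=[CH:9][CH2:6][C@@:5](Cl)(C=O)[CH2:3]1`. There C6-C5 and C2-C3 form, and C5-C3 drops to a single bond. C8-C2, C6-C9 and C9-C8 change as in the ortho pairing. In the ortho product C2 and C5 are neighbours in a six-membered carbon ring; in the meta product C3 stands between them.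

Each pairing then splits by name into endo and exo, with formyl as the reference group: endo has it pointing towards the diene's two inner carbons, exo away from them. That gives four paths and four products: endo ortho `CC[C@H]1C=CCC[C@@]1(Cl)C=O`, exo ortho `CC[C@@H]1C=CCC[C@@]1(Cl)C=O`, endo meta `CC[C@H]1C=CC[C@@](Cl)(C=O)C1` and exo meta `CC[C@H]1C=CC[C@](Cl)(C=O)C1`.

One convention for these notes: the bond orders are of Wiberg's kind, in the IAO basis, at B3LYP-D3(BJ)/def2-SVP. Open questions. How long are the new bonds at each transition state, and how far has each come? How high is each barrier? Which pairs of paths differ, and by how much?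

Endo ortho: the optimised structure has 2.02 Å for C6-C3 and 2.71 Å for C2-C5 at the transition state of the endo ortho path. C6-C3 stands at 48% of its change in bond order, and C2-C5 stands at 16% of its change in bond order. Exo ortho comes next, with 2.01 Å for C6-C3 and 2.75 Å for C2-C5 at the transition state of the exo ortho path. C6-C3 stands at 48% of its change in bond order, and C2-C5 stands at 17% of its change in bond order.

Over to the meta pairing. Endo meta comes with 2.54 Å for C6-C5 and 2.05 Å for C2-C3 at the transition state of the endo meta path. C6-C5 stands at 22% of its change in bond order, and C2-C3 stands at 47% of its change in bond order. Exo meta has 2.54 Å for C6-C5 and 2.04 Å for C2-C3 at the transition state of the exo meta path. C6-C5 stands at 22% of its change in bond order, and C2-C3 stands at 48% of its change in bond order.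

Time for energies: unless the sentence names something else, read every energy as electronic energy at ωB97M-V/def2-TZVP on geometries from B3LYP-D3(BJ)/def2-SVP in the gas phase and every barrier as measured from the separated molecules. Product side to start with. The endo ortho path has a reaction energy of -46.3 kcal/mol in electronic energy between the separate, relaxed molecules of the two sides at ωB97M-V/def2-TZVP//B3LYP-D3(BJ)/def2-SVP in the gas phase on the endo ortho path. The exo ortho path has a reaction energy of -47.1 kcal/mol in electronic energy between the separate, relaxed molecules of the two sides at ωB97M-V/def2-TZVP//B3LYP-D3(BJ)/def2-SVP in the gas phase on the exo ortho path. The endo meta path has a reaction energy of -47.3 kcal/mol in electronic energy between the separate, relaxed molecules of the two sides at ωB97M-V/def2-TZVP//B3LYP-D3(BJ)/def2-SVP in the gas phase on the endo meta path. The exo meta path has a reaction energy of -47.4 kcal/mol in electronic energy between the separate, relaxed molecules of the two sides at ωB97M-V/def2-TZVP//B3LYP-D3(BJ)/def2-SVP in the gas phase on the exo meta path.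

Back to the transition states, with all four paths starting from the same two molecules. Across the four, in rising order of the barrier in electronic energy above the separated molecules at ωB97M-V/def2-TZVP//B3LYP-D3(BJ)/def2-SVP in the gas phase: the endo ortho path, 13.6 kcal/mol; the exo ortho path, 15.3 kcal/mol, and the endo meta path, 15.4 kcal/mol, and the exo meta path, 16.1 kcal/mol, about the same. The calculation shows a range of 2.5 kcal/mol between the lowest and the highest value of the barrier in electronic energy above the separated molecules at ωB97M-V/def2-TZVP//B3LYP-D3(BJ)/def2-SVP in the gas phase in the series.

Now the pairs. For the two ortho paths, the endo ortho path is favoured over the exo ortho path, of the paths computed. Within that same pair, the barrier in electronic energy above the separated molecules at ωB97M-V/def2-TZVP//B3LYP-D3(BJ)/def2-SVP in the gas phase of the endo ortho path lies 1.7 kcal/mol below that of the exo ortho path. Setting ortho against meta within endo, the barrier in electronic energy above the separated molecules at ωB97M-V/def2-TZVP//B3LYP-D3(BJ)/def2-SVP in the gas phase of the endo meta path lies 1.8 kcal/mol above that of the endo ortho path. Across both names at once, the barrier in electronic energy above the separated molecules at ωB97M-V/def2-TZVP//B3LYP-D3(BJ)/def2-SVP in the gas phase of the endo ortho path lies 2.5 kcal/mol below that of the exo meta path.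

Last question for these notes: which of the new bonds has come further in each structure, and where do the four transition states stand on their paths? On the ortho side, C6-C3 is further along than C2-C5 at the transition state of the endo ortho path, and at the transition state of the exo ortho path, C2-C5 is less advanced than C6-C3. On the meta side, at the transition state of the endo meta path, C2-C3 is further along than C6-C5, and at the transition state of the exo meta path, C6-C5 is less advanced than C2-C3. As for position, the transition state is early in all four paths.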